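`C[C:4](Br)=[CH2:10].C[C:5](=[O:9])[O:7][OH:3]`

A bromine atom and a methyl group sit on C4, and C10, the other carbon of the double bond, carries two hydrogens: `C[C:4](Br)=[CH2:10].C[C:5](=[O:9])[O:7][OH:3]>>C[C@:4]1(Br)[CH2:10][O:3]1.C[C:5]([OH:9])=[O:7]`. The step drawn here, read from left to right, is an epoxidation of an alkene by a peracid (the Prilezhaev reaction).

What does the peracid `C[C:5](=[O:9])[O:7][OH:3]` bring to these two carbons? C5 carries a methyl group, a double bond to O9 and a single bond to O7. O7 is bonded to O3, and O3 carries H3. The chain C5, O7, O3 therefore ends in a hydroxyl group, and the oxygen of that hydroxyl group, O3, is the atom that passes to the alkene `C=C(C)Br`.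

Which bonds at O3 change? Both bonds that O3 has in the peracid are lost: O3-O7 breaks, and O3-H3 breaks. In their place O3 takes a bond to each alkene carbon: C10-O3 forms, and C4-O3 forms.

Where does H3 go? It stays with the peracid's remaining atoms, as H3-O9 forms on the oxygen that was the carbonyl oxygen. C5-O9 drops to a single bond, and O7-C5 rises to a double bond. The carbonyl and hydroxyl oxygens of the carboxylic acid `C[C:5](=[O:7])[OH:9]` have thus traded roles: O7 is now the carbonyl oxygen, and O9 bears the hydrogen.

What becomes of the alkene? C10-C4 drops to a single bond, and `C[C@:4]1(Br)[CH2:10][O:3]1` has a new three-membered ring of C4, C10 and O3. C4 now bears four different groups, bromine, methyl, O3 and C10, and is drawn as one configuration.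

Electronic energies in the gas phase, barriers from the separated molecules; both levels on geometries from B3LYP-D3(BJ)/def2-SVP.

+1.3 kcal/mol: by so much this step's barrier moves from B3LYP-D3(BJ)/def2-SVP, 15.0 kcal/mol, to B3LYP-D3(BJ)/def2-TZVP, 16.3 kcal/mol. The class's own record, 149 steps computed alike: a median move of +1.9 kcal/mol, eight of ten from +0.8 kcal/mol to +3.1 kcal/mol: this step lies inside that span. In eight of ten or more of these steps the class's median, added to the barrier at B3LYP-D3(BJ)/def2-SVP, gave the barrier at B3LYP-D3(BJ)/def2-TZVP to within 1.2 kcal/mol: on a next step of the class computed alike allow for that much. This step's own sum, 16.9 kcal/mol, misses its barrier at B3LYP-D3(BJ)/def2-TZVP by 0.6 kcal/mol: within the allowance.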